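`CC(=O)/[CH:7]=[CH:1]/[CH:8]=[CH2:2].COCC[CH:9]=[O:5]`

I have two bonds to make, C2-C9 and C7-O5, in `CC(=O)/[CH:7]=[CH:1]/[CH:8]=[CH2:2].COCC[CH:9]=[O:5]>>COCC[C@H:9]1[CH2:2][CH:8]=[CH:1][C@H:7](C(C)=O)[O:5]1`. The step drawn here, read from left to right, is a hetero-Diels-Alder reaction of a diene with a heterodienophile. I read the ends off the drawing. C2 is the methylene end of the chain, and C9 is the aldehyde carbon. C7 carries the acetyl group, and O5 is the aldehyde oxygen. C9-O5 drops to a single bond. C1-C7 and C2-C8 drop to single bonds too. C8-C1 rises to a double bond. C9, C2, C8, C1, C7 and O5 close a ring of six atoms in the product, and O5 is its one oxygen. The transition state in the calculation is exo, with the acetyl carbonyl group s-cis to the reacting double bond beside it.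

Now my questions. How high is the climb to that saddle point? How does the number move as I change the kind of energy? How does it move as I change the level of theory? I take them in that order.

I need a starting number, and that needs a convention. The setting, unless another is named: electronic energy, ωB97M-V/def2-TZVP//B3LYP-D3(BJ)/def2-SVP, the gas phase, with a barrier measured from the separated molecules. The calculation gives a barrier that comes to 27.4 kcal/mol above the separated molecules, in electronic energy at ωB97M-V/def2-TZVP//B3LYP-D3(BJ)/def2-SVP in the gas phase.

That is my base. I go through the kinds of energy one at a time, and the saddle point stays one and the same. Zero-point energy enters next, and I have a barrier that comes to 29.5 kcal/mol above the separated molecules, in electronic energy with zero-point energy at ωB97M-V/def2-TZVP//B3LYP-D3(BJ)/def2-SVP in the gas phase. Enthalpy comes after it, with a barrier that comes to 28.5 kcal/mol above the separated molecules, in enthalpy at ωB97M-V/def2-TZVP//B3LYP-D3(BJ)/def2-SVP in the gas phase. Free energy is the next kind, and there I find a barrier that comes to 42.6 kcal/mol above the separated molecules, in free energy (harmonic, 1 atm) at ωB97M-V/def2-TZVP//B3LYP-D3(BJ)/def2-SVP in the gas phase. Then I treat the low modes and get a barrier that comes to 43.7 kcal/mol above the separated molecules, in free energy (low modes after Grimme, 1 atm) at ωB97M-V/def2-TZVP//B3LYP-D3(BJ)/def2-SVP in the gas phase.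

One choice remains. The standard state says at which reference each molecule is counted, and for dissolved species that reference is a fixed concentration in place of a fixed pressure. Harmonic free energy on that footing gives me a barrier that comes to 40.7 kcal/mol above the separated molecules, in free energy (harmonic, 1 M) at ωB97M-V/def2-TZVP//B3LYP-D3(BJ)/def2-SVP in the gas phase. With the low modes treated as well, I arrive at a barrier that comes to 41.8 kcal/mol above the separated molecules, in free energy (low modes after Grimme, 1 M) at ωB97M-V/def2-TZVP//B3LYP-D3(BJ)/def2-SVP in the gas phase.

I turn to the level of theory. What does each level give on the same geometries? Keeping the structures of the saddle point and of the minima on both sides as B3LYP-D3(BJ)/def2-SVP gave them, the barrier in electronic energy above the separated molecules in the gas phase is 22.5 kcal/mol at B3LYP-D3(BJ)/def2-SVP, 20.7 kcal/mol at PBE0-D3(BJ)/def2-SVP, 25.9 kcal/mol at ωB97X-D/def2-SVP and 27.4 kcal/mol at ωB97M-V/def2-TZVP. I compare each with the level of the geometry. For the first pair, in electronic energy in the gas phase, the change from B3LYP-D3(BJ)/def2-SVP to PBE0-D3(BJ)/def2-SVP//B3LYP-D3(BJ)/def2-SVP lowers the barrier, counted from the separated molecules, by 1.8 kcal/mol. For the second pair, in electronic energy in the gas phase, the change from B3LYP-D3(BJ)/def2-SVP to ωB97X-D/def2-SVP//B3LYP-D3(BJ)/def2-SVP raises the barrier, counted from the separated molecules, by 3.4 kcal/mol.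

Where does the step lead? I get a reaction energy that comes to -20.8 kcal/mol between the minima at the two ends of the path, in electronic energy at B3LYP-D3(BJ)/def2-SVP in the gas phase. I end on a reaction energy that comes to -23.3 kcal/mol between the minima at the two ends of the path, in electronic energy at ωB97M-V/def2-TZVP//B3LYP-D3(BJ)/def2-SVP in the gas phase.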